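The bonds to be made and broken can be read from the labelled reaction `C[S@:5](=[O:6])[CH:9]1CCC(C#N)(C#N)C[CH2:2]1>>C[S:5][OH:6].N#CC1(C#N)CC[CH:9]=[CH:2]C1`: H2-O6 forms, H2-C2 breaks and C9-S5 breaks. C2-C9 rises to a double bond, and S5-O6 drops to a single bond. In the reactant `C[S@:5](=[O:6])[CH:9]1CCC(C#N)(C#N)C[CH2:2]1`, S5 carries a methyl group, the oxygen O6 and the ring carbon C9. C9 and its neighbour C2 belong to a six-membered ring, and the ring carbon three bonds away from C9 bears two cyano groups. H2 stands on C2, and O6 is the atom that receives it. Of the two products, `C[S:5][OH:6]` holds the chain from the methyl group through S5 and O6 to H2, and `N#CC1(C#N)C[CH:2]=[CH:9]CC1` keeps the six-membered ring with its two cyano groups, now with a double bond between C9 and C2. As drawn, from left to right, this step is a sulfoxide syn elimination.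

The saddle point and the minima on both sides were optimised at B3LYP-D3(BJ)/def2-SVP, and each other level here is a single point on those structures. What does going to ωB97M-V/def2-TZVP do to the barrier? What does going to ωB97X-D/def2-TZVP do to it? And how high is the barrier at each of these levels? Unless the sentence names something else, read every energy as electronic energy at B3LYP-D3(BJ)/def2-SVP in the gas phase and every barrier as measured from the reactant at its lowest located minimum.

In the calculation, in electronic energy in the gas phase, the change from B3LYP-D3(BJ)/def2-SVP to ωB97M-V/def2-TZVP//B3LYP-D3(BJ)/def2-SVP raises the barrier, counted from the reactant at its lowest located minimum, by 10.8 kcal/mol. Next in the calculation, in electronic energy in the gas phase, the change from B3LYP-D3(BJ)/def2-SVP to ωB97X-D/def2-TZVP//B3LYP-D3(BJ)/def2-SVP raises the barrier, counted from the reactant at its lowest located minimum, by 10.9 kcal/mol. As for the barriers themselves, one set of structures, the saddle point and the minima on both sides as optimised at B3LYP-D3(BJ)/def2-SVP, gives a barrier in electronic energy above the reactant at its lowest located minimum in the gas phase of 25.8 kcal/mol at B3LYP-D3(BJ)/def2-SVP, 36.6 kcal/mol at ωB97M-V/def2-TZVP and 36.7 kcal/mol at ωB97X-D/def2-TZVP.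

There remains the energy of the two products taken apart from each other, set against the reactant. The step carries a reaction energy of 13.3 kcal/mol between the separate, relaxed molecules of the two sides, in electronic energy at B3LYP-D3(BJ)/def2-SVP in the gas phase. The calculation also gives a reaction energy of 18.1 kcal/mol between the separate, relaxed molecules of the two sides, in electronic energy at ωB97M-V/def2-TZVP//B3LYP-D3(BJ)/def2-SVP in the gas phase. For the remaining level, the step has a reaction energy of 18.8 kcal/mol between the separate, relaxed molecules of the two sides, in electronic energy at ωB97X-D/def2-TZVP//B3LYP-D3(BJ)/def2-SVP in the gas phase.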